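Notes to self, structures only for now. The step as drawn: `C[Si](C)(C)CC[CH2:4][C:5](=O)[CH:1]=[N+:2]=[N-:7]>>C[Si](C)(C)CC[CH2:4][CH:1]=[C:5]=O.[N:2]#[N:7]`. Around the reacting atoms on the left: C1 carries one hydrogen and is bonded to the carbonyl carbon C5 and to N2 of the diazo group. N2 bears the formal plus charge, and N7, at the end of the group, bears the formal minus charge. C5 has its oxygen, C1 and the methylene carbon C4. C4 belongs to a chain of three methylene carbons, and the other end of that chain carries a trimethylsilyl group. Two further methylene carbons lie between C4 and silicon. As drawn, from left to right, this step is a Wolff rearrangement.

One molecule reacts and gives two. Five bonds change, all of them among C4, C5, C1, N2 and N7. C1-N2 breaks, and the two nitrogens part from C1. C4-C5 breaks as well, and C4-C1 forms: C4, bonded to the carbonyl carbon on the left, is bonded to its neighbour C1 on the right. C5-C1 rises to a double bond, and N2-N7 rises to a triple bond. The hydrogen on C1 stays on C1, the carbon-oxygen bond is drawn double on both sides, and the chain beyond C4 is drawn unchanged, trimethylsilyl group included.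

What is new on the right is a ketene: C1 now bears the hydrogen, the chain through C4 and a double bond to C5, while C5 bears just its two double bonds, one to C1 and one to oxygen. The second product is dinitrogen, `N#N`. Both products are drawn neutral, with the two formal charges of the diazo group gone.

Counted from the reactant at its lowest located minimum; in this class one molecule passes through the saddle point; all at B3LYP-D3(BJ)/def2-SVP, geometries and harmonic frequencies too, as an ideal gas at 298.15 K and 1 atm. From electronic to Gibbs free energy a barrier adds three changes: zero-point energy, thermal enthalpy, and entropy times minus the temperature. 43.6 kcal/mol in electronic energy, 38.8 kcal/mol in free energy: a correction of -4.8 kcal/mol. The entropy term alone comes to -2.0 kcal/mol: a single molecule keeps its translation and nearly all its rotation on the way to the saddle point. Over 104 counted reactions of the class: a median of -4.9 kcal/mol, -5.6 kcal/mol to -3.6 kcal/mol for four in five; here it lies inside that range. What to try on a further reaction of the class: take off 4.9 kcal/mol, allow a margin of 1.3 kcal/mol; at least four cases in five stayed inside that. Here: 38.7 kcal/mol with the median correction, 38.8 kcal/mol by the calculation: 0.1 kcal/mol apart, inside the margin.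

How often such an estimate holds was counted on some computed cases of the class; for further cases it may hold less often.

With the geometries unchanged, a better level, ωB97M-V/def2-TZVP, gives this step an electronic barrier of 33.6 kcal/mol.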